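`C[C@@:2]1([CH:1]=O)[CH:5]=[CH:3][CH:9]=[C:4]1C1CCCC1`

In the reactant, the ring carbon C2 carries a methyl group and a formyl group, whose carbon is C1, while its ring neighbour C4 carries a cyclopentyl group. The ring is five-membered and has two double bonds. As drawn, these are C5-C3 and C9-C4. The reaction is `C[C@@:2]1([CH:1]=O)[CH:5]=[CH:3][CH:9]=[C:4]1C1CCCC1>>C[C:2]1=[CH:5][CH:3]=[CH:9][C@:4]1(C1CCCC1)[CH:1]=O`. As drawn, from left to right, this step is a [1,5]-sigmatropic shift of an acyl group around a cyclopentadiene ring. C1-C4 forms and C1-C2 breaks. C2-C5 rises to a double bond, as does C9-C3, while C4-C9 and C3-C5 each drop to a single bond. C2 thus joins the diene with its methyl group, and C4 becomes the saturated ring carbon that bears the cyclopentyl and formyl groups.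

The forecaster reasoned that the formyl carbon could bridge C2 and C4 in the transition state, with the carbonyl pi system mixing into the ring. It expected a barrier well below what an alkyl shift would need. The forecaster assumed that the groups at both ends would add some cost and stiffen the bridged geometry. The forecaster reasoned that two disubstituted cyclopentadienes with an aldehyde at the saturated position would differ little in energy. The forecaster thought that placing the cyclopentyl and formyl groups on one tetrahedral carbon would cost some energy. The methyl group was thought to gain little from conjugation with the diene. The forecaster concluded that the step would be slightly uphill.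

The level is ωB97M-V/def2-TZVP//B3LYP-D3(BJ)/def2-SVP in the gas phase and the energies are given in electronic energy, unless something else is named; a barrier is counted from the reactant at its lowest located minimum. The calculation yields a 14.3 kcal/mol barrier in electronic energy above the reactant at its lowest located minimum at ωB97M-V/def2-TZVP//B3LYP-D3(BJ)/def2-SVP in the gas phase. As to the height of the climb, the blind forecast of 22.0 kcal/mol for the barrier in electronic energy above the reactant at its lowest located minimum at ωB97M-V/def2-TZVP//B3LYP-D3(BJ)/def2-SVP in the gas phase was 7.7 kcal/mol too high.

The next kind of energy brings in the vibrations, and the climb becomes a 13.4 kcal/mol barrier in electronic energy with zero-point energy above the reactant at its lowest located minimum at ωB97M-V/def2-TZVP//B3LYP-D3(BJ)/def2-SVP in the gas phase. Going from electronic energy to electronic energy with zero-point energy at B3LYP-D3(BJ)/def2-SVP in the gas phase moves the barrier, counted from the reactant at its lowest located minimum, by 0.9 kcal/mol, which counts as about the same. Enthalpy comes next, with a 13.0 kcal/mol barrier in enthalpy above the reactant at its lowest located minimum at ωB97M-V/def2-TZVP//B3LYP-D3(BJ)/def2-SVP in the gas phase. Going from electronic energy to enthalpy at B3LYP-D3(BJ)/def2-SVP in the gas phase lowers the barrier, counted from the reactant at its lowest located minimum, by 1.3 kcal/mol. The harmonic free energy then stands as a 14.0 kcal/mol barrier in free energy (harmonic, 1 atm) above the reactant at its lowest located minimum at ωB97M-V/def2-TZVP//B3LYP-D3(BJ)/def2-SVP in the gas phase. Going from electronic energy to free energy (harmonic, 1 atm) at B3LYP-D3(BJ)/def2-SVP in the gas phase moves the barrier, counted from the reactant at its lowest located minimum, by 0.3 kcal/mol, which counts as about the same.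

The treatment of low modes after Grimme places the entropy of each vibration between that of a harmonic oscillator and that of a free rotor, closer to the rotor the softer the vibration, and it leaves zero-point energy and enthalpy harmonic. This treatment arrives at a 13.9 kcal/mol barrier in free energy (low modes after Grimme, 1 atm) above the reactant at its lowest located minimum at ωB97M-V/def2-TZVP//B3LYP-D3(BJ)/def2-SVP in the gas phase. For the other standard state, the harmonic route gives a 14.0 kcal/mol barrier in free energy (harmonic, 1 M) above the reactant at its lowest located minimum at ωB97M-V/def2-TZVP//B3LYP-D3(BJ)/def2-SVP in the gas phase, and the route with softened low modes gives a 13.9 kcal/mol barrier in free energy (low modes after Grimme, 1 M) above the reactant at its lowest located minimum at ωB97M-V/def2-TZVP//B3LYP-D3(BJ)/def2-SVP in the gas phase.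

The electronic energy can also be taken from other methods on unchanged structures. With the saddle point and the minima on both sides kept as optimised at B3LYP-D3(BJ)/def2-SVP, the barrier in electronic energy above the reactant at its lowest located minimum in the gas phase comes to 13.8 kcal/mol at B3LYP-D3(BJ)/def2-SVP, 13.4 kcal/mol at B3LYP/6-31G(d), 13.1 kcal/mol at M06-2X/def2-TZVP and 14.3 kcal/mol at ωB97M-V/def2-TZVP. Two comparisons remain, each starting from the level of the geometry. Going from B3LYP-D3(BJ)/def2-SVP to B3LYP/6-31G(d)//B3LYP-D3(BJ)/def2-SVP, in electronic energy in the gas phase, moves the barrier, counted from the reactant at its lowest located minimum, by 0.4 kcal/mol, which counts as about the same. Going from B3LYP-D3(BJ)/def2-SVP to M06-2X/def2-TZVP//B3LYP-D3(BJ)/def2-SVP, in electronic energy in the gas phase, moves the barrier, counted from the reactant at its lowest located minimum, by 0.7 kcal/mol, which counts as about the same.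

What remains is where the step leads. The path ends with a -2.1 kcal/mol reaction energy in electronic energy between the minima at the two ends of the path at ωB97M-V/def2-TZVP//B3LYP-D3(BJ)/def2-SVP in the gas phase. The geometry's own level gives a -2.1 kcal/mol reaction energy in electronic energy between the minima at the two ends of the path at B3LYP-D3(BJ)/def2-SVP in the gas phase. The two sides also show a -1.0 kcal/mol reaction energy in electronic energy between the separate, relaxed molecules of the two sides at ωB97M-V/def2-TZVP//B3LYP-D3(BJ)/def2-SVP in the gas phase. The blind forecast of 1.5 kcal/mol for the reaction energy in electronic energy between the separate, relaxed molecules of the two sides at ωB97M-V/def2-TZVP//B3LYP-D3(BJ)/def2-SVP in the gas phase was 2.5 kcal/mol too high.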